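`C[C:6](=O)[O:1][N-:7][C:4](=[O:3])[CH2:9]CC(F)F`

Study notes on one step, mainly so that I stop mixing up barrier numbers. Start with the anion as drawn. N7 carries the formal negative charge and has two neighbours: O1, which is bonded to the acetyl carbon C6, and the carbonyl carbon C4. C4 carries the doubly bonded oxygen O3 and, on its other side, the methylene carbon C9, which begins a short chain ending in a difluoromethyl group.

The labelled reaction: `C[C:6](=O)[O:1][N-:7][C:4](=[O:3])[CH2:9]CC(F)F>>C[C:6](=O)[O-:1].FC(F)C[CH2:9][N:7]=[C:4]=[O:3]`.

Now compare the two sides. C9-N7 forms, C9-C4 breaks and N7-O1 breaks, and C4-N7 rises to a double bond. The formal negative charge stands on N7 on the left and on O1 on the right. The carboxylate ion `CC(=O)[O-]` and the isocyanate `O=C=NCCC(F)F` leave as separate species, and the chain with its difluoromethyl end stays intact.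

As drawn, from left to right, this step is a Lossen rearrangement of an O-acyl hydroxamate anion to an isocyanate and a carboxylate ion.

Questions for these notes. How high is the saddle point between the two ends? When someone quotes the barrier of this step, which number is meant? Where does the step end, measured against its start?

The setting, unless another is named: electronic energy, ωB97M-V/def2-TZVP//B3LYP-D3(BJ)/ma-def2-SVP (with p functions on hydrogen), a conductor-like polarizable continuum model of water, with a barrier measured from the minimum at the reactant end of the path; the geometries were optimised in that medium too.

The bare saddle point comes with a 31.6 kcal/mol barrier above the minimum at the reactant end of the path, in electronic energy at ωB97M-V/def2-TZVP//B3LYP-D3(BJ)/ma-def2-SVP (with p functions on hydrogen) in a conductor-like polarizable continuum model of water. Now go through the kinds of energy one at a time, writing each number beside its name. With zero-point energy included, the step has a 28.6 kcal/mol barrier above the minimum at the reactant end of the path, in electronic energy with zero-point energy at ωB97M-V/def2-TZVP//B3LYP-D3(BJ)/ma-def2-SVP (with p functions on hydrogen) in a conductor-like polarizable continuum model of water. The next kind along gives a 29.3 kcal/mol barrier above the minimum at the reactant end of the path, in enthalpy at ωB97M-V/def2-TZVP//B3LYP-D3(BJ)/ma-def2-SVP (with p functions on hydrogen) in a conductor-like polarizable continuum model of water.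

The free energy of activation is the difference in Gibbs free energy between the transition state and the reactant, the quantity that enters the rate constant of transition state theory.

The harmonic treatment gives a 27.3 kcal/mol barrier above the minimum at the reactant end of the path, in free energy (harmonic, 1 atm) at ωB97M-V/def2-TZVP//B3LYP-D3(BJ)/ma-def2-SVP (with p functions on hydrogen) in a conductor-like polarizable continuum model of water. What becomes of that figure once the low modes get their own treatment? The calculation has a 27.8 kcal/mol barrier above the minimum at the reactant end of the path, in free energy (low modes after Grimme, 1 atm) at ωB97M-V/def2-TZVP//B3LYP-D3(BJ)/ma-def2-SVP (with p functions on hydrogen) in a conductor-like polarizable continuum model of water. Then the standard state: what does each of these two figures read once the reference changes? The harmonic route comes to a 27.3 kcal/mol barrier above the minimum at the reactant end of the path, in free energy (harmonic, 1 M) at ωB97M-V/def2-TZVP//B3LYP-D3(BJ)/ma-def2-SVP (with p functions on hydrogen) in a conductor-like polarizable continuum model of water. The route after Grimme comes to a 27.8 kcal/mol barrier above the minimum at the reactant end of the path, in free energy (low modes after Grimme, 1 M) at ωB97M-V/def2-TZVP//B3LYP-D3(BJ)/ma-def2-SVP (with p functions on hydrogen) in a conductor-like polarizable continuum model of water.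

Last question: where the step leads. The step has a reaction energy that comes to -26.8 kcal/mol between the minima at the two ends of the path, in electronic energy at ωB97M-V/def2-TZVP//B3LYP-D3(BJ)/ma-def2-SVP (with p functions on hydrogen) in a conductor-like polarizable continuum model of water. It also shows a reaction energy that comes to -31.9 kcal/mol between the minima at the two ends of the path, in electronic energy at B3LYP-D3(BJ)/ma-def2-SVP (with p functions on hydrogen) in a conductor-like polarizable continuum model of water.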